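`CC(C)[CH2:7][C@@:6]([O-:2])([OH:8])[C:3](C(C)C)=[O:1]`

Start with the left-hand structure and look at C6. Four groups sit on it: the negatively charged oxygen O2, the hydroxyl oxygen O8, the methylene carbon C7 of an isobutyl chain, and the neighbouring carbon C3. So C6 is a saturated carbon with two oxygens on it. C3 is a carbonyl carbon, double-bonded to O1, and it carries an isopropyl group. Now put the two sides next to each other: `CC(C)[CH2:7][C@@:6]([O-:2])([OH:8])[C:3](C(C)C)=[O:1]>>CC(C)[CH2:7][C@:3](C(C)C)([C:6](=[O:2])[OH:8])[O-:1]`

As drawn, from left to right, this step is a 1,2-shift of a carbon group in the hydroxide adduct of an aliphatic 1,2-diketone, the migration step of the benzilic acid rearrangement.

Read the right-hand side the same way. C3 now holds four groups: the isopropyl group, O1 with the negative charge, C7 with its isobutyl chain, and C6. You will see that C6 has become the carbon of a carboxylic acid group, with O2 and O8 on it.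

Comparing the two sides tells you which bonds must change. C6-C7 breaks and C7-C3 forms. O2-C6 rises to a double bond, and C3-O1 drops to a single bond. The isobutyl chain is the group that moves, from C6 to C3, and the isopropyl group stays on C3.

Two conventions come in at this point, and both hold for the rest of our walk. For the energies, the level is B3LYP-D3(BJ)/ma-def2-SVP (with p functions on hydrogen) in a conductor-like polarizable continuum model of water, the energies are given in electronic energy and a barrier is counted from the minimum at the reactant end of the path, unless something else is named; the geometries were optimised in that medium too. For the bonds, bond orders are Wiberg bond orders in the IAO basis.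

Now follow the path from the reactant end. Where does the transition state lie? The transition state is reached at 42% of the stretch of the path in which the bonds change. What do C7-C3 and C6-C7 look like at that transition state? The point at 42% of the stretch of the path in which the bonds change has an electronic energy at B3LYP-D3(BJ)/ma-def2-SVP (with p functions on hydrogen) in a conductor-like polarizable continuum model of water of 18.8 kcal/mol above the minimum at the reactant end of the path, with 2.25 Å for C7-C3 (bond order 0.29), 2.12 Å for C6-C7 (0.37).

How high is the climb to it? The calculation finds a barrier of 18.8 kcal/mol above the minimum at the reactant end of the path, in electronic energy at B3LYP-D3(BJ)/ma-def2-SVP (with p functions on hydrogen) in a conductor-like polarizable continuum model of water. Beside it stands a barrier of 21.8 kcal/mol above the minimum at the reactant end of the path, in electronic energy at ωB97M-V/def2-TZVP//B3LYP-D3(BJ)/ma-def2-SVP (with p functions on hydrogen) in a conductor-like polarizable continuum model of water.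

Is this transition state early or late? Early or late is judged here by the bond orders: on average the two forming and breaking bonds have come 46% of their way at the transition state (early under 40%, late over 60%), which makes it central; the place on the way, in per cent of the stretch, is a second measure. The path runs in one stage.

And what of C7-C3 and C6-C7 at a second point? The point at 73% of the stretch of the path in which the bonds change has an electronic energy at B3LYP-D3(BJ)/ma-def2-SVP (with p functions on hydrogen) in a conductor-like polarizable continuum model of water of 11.3 kcal/mol above the minimum at the reactant end of the path, with 1.88 Å for C7-C3 (bond order 0.68), 2.30 Å for C6-C7 (0.10). The point at 73% of that stretch is not the path's end: its energy stands 15.6 kcal/mol above the minimum at the product end of the path. This step has a reaction energy that comes to -4.3 kcal/mol between the minima at the two ends of the path, in electronic energy at B3LYP-D3(BJ)/ma-def2-SVP (with p functions on hydrogen) in a conductor-like polarizable continuum model of water.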